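Which bonds have to change in `CC(C)(C)[C@:8]1(C)[CH:7]=[CH:4][O:9]1>>CC(C)(C)/[C:8](C)=[CH:7]/[CH:4]=[O:9]`? O9-C8 breaks. C7-C8 rises to a double bond. O9-C4 rises to a double bond. C4-C7 drops to a single bond. The drawn reactant holds a four-membered ring. C8 carries a tert-butyl group and a methyl group. The step drawn here, read from left to right, is a four-electron ring opening of a 2H-oxete.

A sceptic asks what the words "the barrier" stand for before accepting any figure for this saddle point. What is the zero? Which kind of energy is meant? Which level, and which medium? How far does the figure move when each of these is changed?

Barriers are counted from the reactant at its lowest located minimum; unless something else is named they are given in electronic energy, in the gas phase, at ωB97M-V/def2-TZVP//B3LYP-D3(BJ)/def2-SVP. On that footing the step has a barrier in electronic energy above the reactant at its lowest located minimum at ωB97M-V/def2-TZVP//B3LYP-D3(BJ)/def2-SVP in the gas phase that comes to 27.5 kcal/mol.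

What does a bare electronic energy leave out? Start with the vibrations. With the zero-point term included, the calculation reports a barrier in electronic energy with zero-point energy above the reactant at its lowest located minimum at ωB97M-V/def2-TZVP//B3LYP-D3(BJ)/def2-SVP in the gas phase that comes to 26.0 kcal/mol. Enthalpy is the next kind to check, and here the step shows a barrier in enthalpy above the reactant at its lowest located minimum at ωB97M-V/def2-TZVP//B3LYP-D3(BJ)/def2-SVP in the gas phase that comes to 26.0 kcal/mol. And free energy? The harmonic treatment arrives at a barrier in free energy (harmonic, 1 atm) above the reactant at its lowest located minimum at ωB97M-V/def2-TZVP//B3LYP-D3(BJ)/def2-SVP in the gas phase that comes to 25.8 kcal/mol.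

Does the handling of soft vibrations make a difference? The treatment of low modes after Grimme gives each vibration an entropy between that of a harmonic oscillator and that of a free rotor, closer to the rotor the softer the vibration, and it leaves zero-point energy and enthalpy harmonic. Treated that way, the step comes out with a barrier in free energy (low modes after Grimme, 1 atm) above the reactant at its lowest located minimum at ωB97M-V/def2-TZVP//B3LYP-D3(BJ)/def2-SVP in the gas phase that comes to 25.9 kcal/mol.

One question about free energy remains open: the standard state. Changing it, the harmonic route leads to a barrier in free energy (harmonic, 1 M) above the reactant at its lowest located minimum at ωB97M-V/def2-TZVP//B3LYP-D3(BJ)/def2-SVP in the gas phase that comes to 25.8 kcal/mol. The low-mode route leads to a barrier in free energy (low modes after Grimme, 1 M) above the reactant at its lowest located minimum at ωB97M-V/def2-TZVP//B3LYP-D3(BJ)/def2-SVP in the gas phase that comes to 25.9 kcal/mol.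

Does the figure depend on the method? Keep the structures and change only the level. On the geometries optimised at B3LYP-D3(BJ)/def2-SVP, the saddle point's and those of the minima on both sides, the barrier in electronic energy above the reactant at its lowest located minimum in the gas phase comes to 23.9 kcal/mol at B3LYP-D3(BJ)/def2-SVP, 26.2 kcal/mol at PBE0-D3(BJ)/def2-TZVP, 26.6 kcal/mol at ωB97X-D/6-311+G(d,p), 27.0 kcal/mol at ωB97X-D/def2-TZVP and 27.5 kcal/mol at ωB97M-V/def2-TZVP. How far does each one stand from the level that made the geometries? Measured from there, going from B3LYP-D3(BJ)/def2-SVP to PBE0-D3(BJ)/def2-TZVP//B3LYP-D3(BJ)/def2-SVP, in electronic energy in the gas phase, raises the barrier, counted from the reactant at its lowest located minimum, by 2.2 kcal/mol. In the same way, going from B3LYP-D3(BJ)/def2-SVP to ωB97X-D/6-311+G(d,p)//B3LYP-D3(BJ)/def2-SVP, in electronic energy in the gas phase, raises the barrier, counted from the reactant at its lowest located minimum, by 2.6 kcal/mol. The remaining comparison is this one: going from B3LYP-D3(BJ)/def2-SVP to ωB97X-D/def2-TZVP//B3LYP-D3(BJ)/def2-SVP, in electronic energy in the gas phase, raises the barrier, counted from the reactant at its lowest located minimum, by 3.0 kcal/mol.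

How does the barrier respond to a surrounding continuum? Going from the gas phase to a conductor-like polarizable continuum model of acetonitrile at B3LYP-D3(BJ)/def2-SVP, in electronic energy, lowers the barrier, counted from the reactant at its lowest located minimum, by 2.5 kcal/mol. With a second model of that solvent, going from the gas phase to the SMD (solvation model based on density) continuum model of acetonitrile at B3LYP-D3(BJ)/def2-SVP, in electronic energy, lowers the barrier, counted from the reactant at its lowest located minimum, by 2.2 kcal/mol. For the other solvent, going from the gas phase to a conductor-like polarizable continuum model of toluene at B3LYP-D3(BJ)/def2-SVP, in electronic energy, lowers the barrier, counted from the reactant at its lowest located minimum, by 1.3 kcal/mol.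

Where does the step lead, once the ring has opened to `C/C(=C\C=O)C(C)(C)C`? The step has a -25.8 kcal/mol reaction energy in electronic energy between the minima at the two ends of the path at B3LYP-D3(BJ)/def2-SVP in the gas phase. It also has a -21.0 kcal/mol reaction energy in electronic energy between the minima at the two ends of the path at ωB97M-V/def2-TZVP//B3LYP-D3(BJ)/def2-SVP in the gas phase.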